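Look at what is drawn in `c1ccc(/[CH:6]=[CH:4]\[CH2:8][O:9][CH:3]=[CH2:1])nc1` before you think about any energy. What sits on the reacting atoms? At one end of the chain you have C6, which carries a pyridine ring, joined through the ring carbon next to the nitrogen. C6 is double-bonded to C4, and the pyridine ring and C8 are drawn cis across that double bond. C8 is a methylene group tied to O9. O9 in turn holds a vinyl group: C3, double-bonded to the terminal methylene C1. So the oxygen stands inside the chain, with a double bond on either side of it.

What has to happen? Count along the chain: C1, C3, O9, C8, C4, C6. Those six atoms can close on themselves, with C1 reaching towards C6. C1-C6 forms and O9-C8 breaks. C3-O9 rises to a double bond, and so does C8-C4. C1-C3 drops to a single bond, and so does C4-C6. C6 then carries the pyridine ring, a new vinyl group made of C4 and C8, and the methylene C1, which leads to an aldehyde group at C3.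

So where is the fork, if both paths make and break the same bonds? It lies in the shape of the ring of six reacting atoms at the transition state. One path goes by a boat, the other by a chair. As drawn, the boat path ends in `[CH2:8]=[CH:4][C@@H:6]([CH2:1][CH:3]=[O:9])c1ccccn1` and the chair path in `[CH2:8]=[CH:4][C@H:6]([CH2:1][CH:3]=[O:9])c1ccccn1`, but these two drawings are mirror images, and each path gives both enantiomers, since the reactant is achiral.

One convention you will need: by bond order is meant the Wiberg bond order in the IAO basis, by charge the IAO charge, at B3LYP-D3(BJ)/def2-SVP. Now follow each path to its transition state and look at the two bonds that form and break. Take the boat path. Its transition state shows 2.49 Å for C1-C6 and 2.06 Å for O9-C8 at the boat transition state. At the boat transition state, O9-C8 is further along than C1-C6. What do you find on the other path? The chair transition state has 2.38 Å for C1-C6 and 1.97 Å for O9-C8 at the chair transition state. At the chair transition state, C1-C6 is less advanced than O9-C8. Does either saddle point sit towards one end of its path? The transition state is central in both paths.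

How high are the two barriers? The forecaster reasoned from the structures alone. The forecaster thought that the boat would put the two fragments in an eclipsed relation and would carry a penalty for it. It reasoned that the cis pyridine ring would have to sit pseudo-axial in the chair. That contact should raise the chair somewhat. The forecaster judged that the penalty of the boat would be the larger effect. The forecaster expected that the chair transition state would lie below the boat transition state. It guessed a size for the gap too.

Unless something else is named, an energy here is an electronic energy at ωB97M-V/def2-TZVP on geometries from B3LYP-D3(BJ)/def2-SVP in the gas phase, and a barrier is counted from the reactant at its lowest located minimum. On the ordering of the two paths, the blind forecast that the chair path would have the lower barrier holds: the barrier in electronic energy above the reactant at its lowest located minimum at ωB97M-V/def2-TZVP//B3LYP-D3(BJ)/def2-SVP in the gas phase on the boat path, 41.9 kcal/mol, is higher than that on the chair path, 36.2 kcal/mol. The blind forecast of 2.5 kcal/mol for the gap by which the chair path would lie below the other, both barriers taken in electronic energy above the reactant at its lowest located minimum at ωB97M-V/def2-TZVP//B3LYP-D3(BJ)/def2-SVP in the gas phase, came out 3.2 kcal/mol too small. In the calculation, the barrier in electronic energy above the reactant at its lowest located minimum at ωB97M-V/def2-TZVP//B3LYP-D3(BJ)/def2-SVP in the gas phase of the chair path lies 5.7 kcal/mol below that of the boat path. The chair path is favoured over the boat path, of the paths computed.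

What about the method used for the geometries themselves? The barrier in electronic energy above the reactant at its lowest located minimum at B3LYP-D3(BJ)/def2-SVP in the gas phase on the boat path, 34.7 kcal/mol, is higher than that on the chair path, 30.1 kcal/mol. And what of the far side of the two paths? The reaction energy in electronic energy between the separate, relaxed molecules of the two sides at ωB97M-V/def2-TZVP//B3LYP-D3(BJ)/def2-SVP in the gas phase on the boat path, -13.2 kcal/mol, and that on the chair path, -13.2 kcal/mol, are about the same. Which charges can you compare at the saddle points? The two paths are about the same in the charge on C1, the charge on O9, the charge on C8 and the charge on C6, all at the transition state.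

Now put the two forming and breaking bonds side by side. O9-C8 at the boat transition state, 2.06 Å, is longer than that bond at the chair transition state, 1.97 Å, and C1-C6 at the chair transition state, 2.38 Å, is shorter than that bond at the boat transition state, 2.49 Å. Does the C1-C6 distance at the transition state go along with the barrier here? In this pair the lower barrier in electronic energy above the reactant at its lowest located minimum at ωB97M-V/def2-TZVP//B3LYP-D3(BJ)/def2-SVP in the gas phase goes with the shorter C1-C6 distance at the transition state.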